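Start with what is drawn in `CC(=O)[C:4]([CH:3]=[CH2:5])=[CH2:6].N#Cc1cccc([CH:1]=[O:9])c1>>CC(=O)[C:4]1=[CH:3][CH2:5][O:9][C@@H:1](c2cccc(C#N)c2)[CH2:6]1`: the acetyl group sits on C4, and C4 is bonded to both C3 and C6. C5 and C6 are the two methylene ends of the diene. C1 is the aldehyde carbon, double-bonded to O9, and it carries a benzene ring with a cyano group in the meta position. C6-C1 forms and C5-O9 forms, so a six-membered ring closes. C4-C3 rises to a double bond, while C6-C4, C3-C5 and C1-O9 each drop to a single bond.

As drawn, from left to right, this step is a hetero-Diels-Alder reaction of a diene with a heterodienophile.

The forecaster reasoned that the acetyl group would pull electron density out of the diene. It thought the cyano group would make the aldehyde more electrophilic. The forecaster concluded that both partners were electron-poor and that the orbital gap would stay wide. It also expected carbon-oxygen bond formation to an aldehyde to be less favourable than carbon-carbon bond formation. The electronic mismatch should set the height of the barrier. Over the whole step, two pi bonds should be traded for one carbon-carbon and one carbon-oxygen sigma bond. The forecaster expected the lost carbonyl pi bond and the lost conjugation of ring and aldehyde to shrink the energy released, compared with all-carbon cases. It expected the conjugated enone in the product to offset part of that loss, and the step should still release energy.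

Conventions first: unless something else is named, barriers are counted from the separated molecules and given in electronic energy, in the gas phase, at ωB97M-V/def2-TZVP//B3LYP-D3(BJ)/def2-SVP. The path computed for this step runs through the exo saddle point. The calculation gives a barrier of 22.7 kcal/mol above the separated molecules, in electronic energy at ωB97M-V/def2-TZVP//B3LYP-D3(BJ)/def2-SVP in the gas phase. The blind forecast of 29.0 kcal/mol for the barrier in electronic energy above the separated molecules at ωB97M-V/def2-TZVP//B3LYP-D3(BJ)/def2-SVP in the gas phase came out 6.3 kcal/mol too high.

Now the kinds of energy for the same saddle point. Zero-point energy comes next, with a barrier of 24.3 kcal/mol above the separated molecules, in electronic energy with zero-point energy at ωB97M-V/def2-TZVP//B3LYP-D3(BJ)/def2-SVP in the gas phase. For enthalpy the saddle point shows a barrier of 23.6 kcal/mol above the separated molecules, in enthalpy at ωB97M-V/def2-TZVP//B3LYP-D3(BJ)/def2-SVP in the gas phase. Free energy brings a barrier of 37.5 kcal/mol above the separated molecules, in free energy (harmonic, 1 atm) at ωB97M-V/def2-TZVP//B3LYP-D3(BJ)/def2-SVP in the gas phase. The low-mode treatment has a barrier of 38.7 kcal/mol above the separated molecules, in free energy (low modes after Grimme, 1 atm) at ωB97M-V/def2-TZVP//B3LYP-D3(BJ)/def2-SVP in the gas phase.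

The standard state just fixes the reference concentration or pressure at which every species in a free energy is counted. Switching it, the harmonic treatment has a barrier of 35.6 kcal/mol above the separated molecules, in free energy (harmonic, 1 M) at ωB97M-V/def2-TZVP//B3LYP-D3(BJ)/def2-SVP in the gas phase. The low-mode treatment then shows a barrier of 36.8 kcal/mol above the separated molecules, in free energy (low modes after Grimme, 1 M) at ωB97M-V/def2-TZVP//B3LYP-D3(BJ)/def2-SVP in the gas phase.

Next, the zero of the count. The two partners also form a complex, and from there the calculation has a barrier of 30.3 kcal/mol above the complex of the two partners, in electronic energy at ωB97M-V/def2-TZVP//B3LYP-D3(BJ)/def2-SVP in the gas phase. The same zero brings a barrier of 33.6 kcal/mol above the complex of the two partners, in free energy (harmonic, 1 atm) at ωB97M-V/def2-TZVP//B3LYP-D3(BJ)/def2-SVP in the gas phase. Counted from the complex of the two partners the barrier in electronic energy at B3LYP-D3(BJ)/def2-SVP in the gas phase is 9.2 kcal/mol higher than counted from the separated molecules. One caution: in a basis of this size each partner borrows the other's basis functions once the two are close, which lowers the complex and the transition state by a few kcal/mol against the separated molecules (basis-set superposition).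

Now where the step leads. The overall step has a reaction energy that comes to -30.8 kcal/mol between the separate, relaxed molecules of the two sides, in electronic energy at ωB97M-V/def2-TZVP//B3LYP-D3(BJ)/def2-SVP in the gas phase. The blind forecast of -17.0 kcal/mol for the reaction energy in electronic energy between the separate, relaxed molecules of the two sides at ωB97M-V/def2-TZVP//B3LYP-D3(BJ)/def2-SVP in the gas phase came out 13.8 kcal/mol too high. The path has a reaction energy that comes to -23.2 kcal/mol between the minima at the two ends of the path, in electronic energy at ωB97M-V/def2-TZVP//B3LYP-D3(BJ)/def2-SVP in the gas phase. The same path also shows a reaction energy that comes to -19.9 kcal/mol between the minima at the two ends of the path, in electronic energy at B3LYP-D3(BJ)/def2-SVP in the gas phase.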